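`c1(cc(cc(c1[O:1]c1c(cnc2[nH][cH:9][c:10](-[c:5]3[c:3]([F:7])cc(c[cH:8]3)OC)[c:6]12)C#N)F)NC1=NC[C@](CO)(C)CO1)F`

Look first at the core of this molecule, a five-membered pyrrole ring fused to a six-membered pyridine ring. The pyridine ring carries a nitrile and, through the ether oxygen O1, a phenyl ring with two fluorines flanking that oxygen. Opposite O1, that phenyl ring bears an amino link to a six-membered ring holding oxygen and nitrogen, and this last ring carries a methyl and a hydroxymethyl on one carbon. The pyrrole ring is joined by a single bond to a second phenyl ring, which has a methoxy group opposite the point of attachment. Here is the whole thing: `c1(cc(cc(c1[O:1]c1c(cnc2[nH][cH:9][c:10](-[c:5]3[c:3]([F:7])cc(c[cH:8]3)OC)[c:6]12)C#N)F)NC1=NC[C@](CO)(C)CO1)F`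

The bond that moves is C10-C5, linking the pyrrole carbon C10 to the phenyl carbon C5. No bond forms or breaks: this is a turn around the bond that joins two aromatic rings, through the plane. Around C10-C5, C3 bears a fluorine, C8 bears a hydrogen, C6 belongs to a fused ring and C9 bears a hydrogen. Going through the plane brings C6 past C8 and C9 past C3. OrbMol v2 (a neural network potential) produced structures and energies.

The forecaster saw the five-membered ring splaying its outer bonds, which made a flat form look easy to reach. On the C9 side, H9 seemed a small atom meeting F7 in a mild, perhaps faintly attractive contact. The cost was placed on the other side, where H8 on C8 was pushed toward O1 and its bulky difluorophenyl group, well inside normal contact distance. Only a hydrogen faced that oxygen, which made this the easier of the two passages, and a weak attraction between them, along with some in-plane bending, was thought likely to soften the clash. Overlap between the rings was credited with recovering a little energy, but the starting form was thought to gain from the twisted aryl ring lying against the electron-poor aryloxy ring, a contact that flattening would break and that required the aryloxy group to swing away. The forecaster therefore settled on a moderate barrier, above that of an unhindered arylindole yet far from locked, with a starting twist somewhat larger than usual.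

Here is what the calculation gave. The twist about C10-C5 goes from about 50° in the starting form to 2° at the top of the barrier and to about 45° in the final form. For the twist at the start the guess, 50°, equals what was computed. The torsion angle C6-C10-C5-C3 measures -179° at the top of the barrier. Where C6 passes C8, O1···H8 closes to 1.97 Å at the top of the barrier. Where C9 passes C3, H9···F7 closes to 2.07 Å at the top of the barrier. C10-C5 goes from 1.47 Å in the starting form to 1.48 Å at the top of the barrier and to 1.47 Å in the final form. The angle C10-C5-C3 runs from 122° in the starting form to 123° at the top of the barrier and to 122° in the final form. The potential imitates ωB97M-V/def2-TZVPD.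

The energies come next. The measure is gas-phase electronic energy, from the starting form. The passage has a barrier of 5.1 kcal/mol. The path was traced from one initial conformer. The forecast of 6.0 kcal/mol for the barrier proved 0.9 kcal/mol too high. The end minus the start is 0.3 kcal/mol, too little to call one the lower. Only this passage was computed, not the one that brings C6 past C3.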